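Which bonds change in `C[C:2](C)=[CH2:1].O=[N+]([O-])c1cccc([C:3](=[O:6])[O:7][OH:5])c1>>C[C:2]1(C)[CH2:1][O:5]1.O=[N+]([O-])c1cccc([C:3]([OH:6])=[O:7])c1`, and how high is the barrier of this step?

As drawn, from left to right, this step is an epoxidation of an alkene by a peracid (the Prilezhaev reaction).

Three bonds have to be made and two have to be broken. C1-O5 and C2-O5 form, and H5-O6 forms as well; O5-H5 breaks, and O5-O7 breaks. Alongside these, C1-C2 drops to a single bond, O7-C3 rises to a double bond, and C3-O6 drops to a single bond.

Now look at what carries those atoms. The alkene `[CH2:1]=[C:2](C)C` has four carbons. C1 is its methylene end and bears two hydrogens, while C2 is the other end of the double bond and bears two methyl groups and no hydrogen. The peracid `[O:6]=[C:3]([O:7][OH:5])c1cccc([N+](=O)[O-])c1` is built on a benzene ring with two groups in a meta relation: a nitro group and the peroxy acid group. In the peroxy acid group, C3 is attached to the ring, doubly bonded to O6 and singly bonded to O7. O7 is bonded to O5, and O5 bears H5. The nitro group and the ring hold none of the named atoms.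

The new ring in `C[C:2]1(C)[CH2:1][O:5]1` has three members: C1, C2 and O5. The oxygen O5 now bears no hydrogen, and C2 keeps its two methyl groups. The other product, `[O:7]=[C:3]([OH:6])c1cccc([N+](=O)[O-])c1`, is a carboxylic acid, in which O6 now bears the former H5 and O7 is the doubly bonded oxygen on C3.

The geometries come from B3LYP-D3(BJ)/def2-SVP; the barriers, electronic energies in the gas phase, count from the separated molecules. Between B3LYP/def2-SVP and B3LYP-D3(BJ)/def2-SVP this step's barrier moves by -4.2 kcal/mol: from 12.2 kcal/mol to 8.0 kcal/mol. In its class, 149 steps computed alike, the same change comes to -4.3 kcal/mol in the median and to between -5.4 kcal/mol and -3.5 kcal/mol in eight of ten: this step lies inside that span. A next step of this class computed alike: its barrier at B3LYP/def2-SVP plus the class's median, give or take 1.1 kcal/mol, is what to expect at B3LYP-D3(BJ)/def2-SVP: it held in eight of ten or more of these steps. For this step the sum is 7.9 kcal/mol and the barrier at B3LYP-D3(BJ)/def2-SVP 8.0 kcal/mol: 0.1 kcal/mol apart, within the allowance.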